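`N#CC/[CH:6]=[CH:4]/[CH2:5][B:8](Cl)Cl>>N#CC[C@H:6]([CH:4]=[CH2:5])[B:8](Cl)Cl`

`Cl[B:8](Cl)[CH2:5]/[CH:4]=[CH:6]/c1ccccc1>>Cl[B:8](Cl)[C@H:6](c1ccccc1)[CH:4]=[CH2:5]`

Each of the two reactions drawn here, read from left to right, is a 1,3-borotropic shift of an allylboron compound.

One thing separates the two starting materials: the group on C6, a cyanomethyl group in the cyanomethyl member and a phenyl group in the phenyl member. The rest of the chain is identical. A dichloroboryl group, with boron atom B8, sits on the methylene carbon C5; C5 is bonded to C4; and C4 carries a trans double bond to C6. Each starting material is an allylic dichloroborane, with boron at one end of a three-carbon allyl unit and the varied group at the other. In both reactions B8-C6 forms and B8-C5 breaks. C4-C6 drops to a single bond, and C5-C4 rises to a double bond. The varied group therefore sits directly on an atom that receives a new bond. In the cyanomethyl member, a methylene carbon joins C6 and carries the nitrile; in the phenyl member, a ring carbon joins C6. Each product is again an allylic dichloroborane. Its C6 bears B8, one hydrogen, the varied group and C4, which makes it a stereocentre, and C5 ends as the terminal methylene of a vinyl group.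

No lower barrier is named where the two lie within 1.0 kcal/mol; both levels use one set of geometries, optimised at B3LYP-D3(BJ)/def2-SVP; the zero of both barriers is the reactant at its lowest located minimum; all barriers here are electronic energies in the gas phase.

For the cyanomethyl member the barrier at B3LYP/def2-SVP is 27.1 kcal/mol, for the phenyl member it is 28.5 kcal/mol; the gap is 1.4 kcal/mol, and the lower barrier is the cyanomethyl member's.

At B3LYP-D3(BJ)/def2-SVP, the cyanomethyl member has a barrier of 24.7 kcal/mol and the phenyl member one of 26.0 kcal/mol, a gap of 1.3 kcal/mol with the cyanomethyl member as the lower.

With the change of level the cyanomethyl member's barrier moves by -2.4 kcal/mol and the phenyl member's by -2.5 kcal/mol; the gap, the phenyl member's barrier less the cyanomethyl member's, goes from +1.4 kcal/mol to +1.3 kcal/mol: a move of 0.1 kcal/mol.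

With 130 pairs of 95 reactions of this class counted, a single barrier moves by a median of 2.5 kcal/mol, the gap of a pair by a median of 0.6 kcal/mol, signs left aside; eight of ten gaps stay within 1.1 kcal/mol; counted over the 90 pairs whose gap is called at B3LYP/def2-SVP: the same order at B3LYP-D3(BJ)/def2-SVP in 83, the other order in none, too close to call in 7; this pair is among those counted.

If a further pair of this class is in question, the estimate of the gap at B3LYP-D3(BJ)/def2-SVP is the gap at B3LYP/def2-SVP, to within 1.1 kcal/mol in eight cases of ten; against a gap's 0.6 kcal/mol, a barrier's own median move is 2.5 kcal/mol: twice as much or more; what is counted is what the change of level does to a pair's gap, not the error of either level.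

This pair's gap moves by 0.1 kcal/mol, within the allowance of 1.1 kcal/mol; the order of the two holds, with the cyanomethyl member the lower at B3LYP/def2-SVP as at B3LYP-D3(BJ)/def2-SVP.

How often such an estimate holds was counted on some computed cases of the class; for further cases it may hold less often.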